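`C/[C:4](C(=O)C(F)(F)F)=[S+:7]\[O-:6].FC[C:9]#[CH:1]`

The question is how the barrier of the ring-forming addition of `C/C(=[S+]\[O-])C(=O)C(F)(F)F` to a terminal alkyne responds to the group on the side chain of the alkyne, and which other computed quantity changes from member to member along with it.

The one position that varies is the substituent on the methylene carbon attached to C9, and four groups are tried there: fluoro, difluoromethyl, trifluoromethyl and oxazol-2-yl. As drawn, the four alkynes are `[CH:1]#[C:9]CF`, `[CH:1]#[C:9]CC(F)F`, `[CH:1]#[C:9]CC(F)(F)F` and `[CH:1]#[C:9]Cc1ncco1`, in that order. The methylene carbon stands in all of them, beside the triple bond C1-C9, and C1 carries a hydrogen in each.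

The other reactant is the same in every member. With its labels it is `C/[C:4](C(=O)C(F)(F)F)=[S+:7]\[O-:6]`. In it C4 carries a methyl group and a carbonyl group that ends in a trifluoromethyl group. C4 is doubly bonded to S7, S7 carries a formal positive charge, and O6, bonded to S7, carries a formal negative charge. The alkyne offers two atoms, C1 and C9, and this reactant offers the two ends of the chain of C4, S7 and O6.

The fluoro member shows what all four do: `C/[C:4](C(=O)C(F)(F)F)=[S+:7]\[O-:6].FC[C:9]#[CH:1]>>C[C@@:4]1(C(=O)C(F)(F)F)[S:7][O:6][C:9](CF)=[CH:1]1`. Two bonds form, C4-C1 and O6-C9, and both stand in the product `C[C@:4]1(C(=O)C(F)(F)F)[CH:1]=[C:9](CF)[O:6][S:7]1`. C4-S7 drops to a single bond, and C1-C9 stands as a double bond in the product. The reacting atoms C4, S7, O6, C9 and C1 form a ring of five atoms at the transition state in every member, and the product keeps that ring. The bonds at stake are the same throughout: C4 takes up C1 and C9 takes up O6 in each member. Ring size and the atoms that take up a bond give no way to divide the members.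

What separates them lies outside the ring. The varied group is bonded to the methylene carbon, one atom away from C9, and C9 is the atom that takes up O6. By what is drawn, the members fall into three groups. In the fluoro member one fluorine atom is bonded directly to the methylene carbon. In the difluoromethyl and trifluoromethyl members a second carbon is bonded to the methylene carbon and holds the fluorine atoms: two and a hydrogen in the difluoromethyl group, three in the trifluoromethyl group. The oxazol-2-yl member has no fluorine in the varied group: its methylene carbon is joined to the ring carbon that lies between the ring nitrogen and the ring oxygen.

Three questions come out of this. How high is the barrier in each member? How wide is the spread? Which quantity changes from member to member along with it, the reaction energy or the geometry of the saddle point?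

Here the level is ωB97M-V/def2-TZVP//B3LYP-D3(BJ)/def2-SVP in the gas phase, energies are told in electronic energy and a barrier is measured from the separated molecules, save where something else is named. Beginning with the pair of fluoro and difluoromethyl, the barrier in electronic energy above the separated molecules at ωB97M-V/def2-TZVP//B3LYP-D3(BJ)/def2-SVP in the gas phase for the fluoro member, 22.3 kcal/mol, and that for the difluoromethyl member, 23.0 kcal/mol, are about the same. The remaining pair is trifluoromethyl and oxazol-2-yl, and here the barrier in electronic energy above the separated molecules at ωB97M-V/def2-TZVP//B3LYP-D3(BJ)/def2-SVP in the gas phase for the trifluoromethyl member, 23.5 kcal/mol, and that for the oxazol-2-yl member, 23.2 kcal/mol, are about the same. Over all four groups the calculation finds a range of 1.2 kcal/mol between the lowest and the highest value of the barrier in electronic energy above the separated molecules at ωB97M-V/def2-TZVP//B3LYP-D3(BJ)/def2-SVP in the gas phase in the series.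

Does the reaction energy change along with the barrier? Each ring product has its own value. The fluoro case comes out with a reaction energy of -53.4 kcal/mol in electronic energy between the separate, relaxed molecules of the two sides at ωB97M-V/def2-TZVP//B3LYP-D3(BJ)/def2-SVP in the gas phase for the fluoro member. Next, the difluoromethyl case has a reaction energy of -52.9 kcal/mol in electronic energy between the separate, relaxed molecules of the two sides at ωB97M-V/def2-TZVP//B3LYP-D3(BJ)/def2-SVP in the gas phase for the difluoromethyl member. The trifluoromethyl group on the methylene carbon brings a reaction energy of -52.1 kcal/mol in electronic energy between the separate, relaxed molecules of the two sides at ωB97M-V/def2-TZVP//B3LYP-D3(BJ)/def2-SVP in the gas phase for the trifluoromethyl member. The oxazol-2-yl group brings a reaction energy of -53.8 kcal/mol in electronic energy between the separate, relaxed molecules of the two sides at ωB97M-V/def2-TZVP//B3LYP-D3(BJ)/def2-SVP in the gas phase for the oxazol-2-yl member.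

The geometry comes next: where on the path does the saddle point lie, and how long are the two forming bonds there? Bond orders are Wiberg bond orders in the IAO basis, at B3LYP-D3(BJ)/def2-SVP. On the place along the path, the transition state is early in all four members.

Now the forming bond O6-C9, group by group. In rising order of the length of O6-C9 at the transition state: the trifluoromethyl member, 2.14 Å, and the oxazol-2-yl member, 2.15 Å, and the fluoro member, 2.16 Å, about the same; the difluoromethyl member, 2.21 Å. For the partner bond the optimised structures have C4-C1 measuring 2.18 Å at the transition state of the fluoro member and C4-C1 measuring 2.16 Å at the transition state of the difluoromethyl member. The two remaining groups give C4-C1 measuring 2.20 Å at the transition state of the trifluoromethyl member and C4-C1 measuring 2.20 Å at the transition state of the oxazol-2-yl member.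

How far has each forming bond come in bond order? C4-C1 has made 36% of its change in bond order at the transition state of the fluoro member, and O6-C9 has made 27% of its change in bond order. The difluoromethyl group comes next: C4-C1 has made 37% of its change in bond order at the transition state of the difluoromethyl member, and O6-C9 has made 26% of its change in bond order. With the trifluoromethyl group, C4-C1 has made 35% of its change in bond order at the transition state of the trifluoromethyl member, and O6-C9 has made 27% of its change in bond order. For the oxazol-2-yl group, C4-C1 has made 35% of its change in bond order at the transition state of the oxazol-2-yl member, and O6-C9 has made 27% of its change in bond order.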